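Which bonds have to be made and which broken is read from the labelled atoms of `CO[C:8]1=[CH:9][CH2:3][O:4][S@@:2](=O)[CH2:5]1>>CO[C:8]([CH:9]=[CH2:3])=[CH2:5].O=[S:2]=[O:4]`.

The step drawn here, read from left to right, is a retro-hetero-Diels-Alder loss of sulfur dioxide from a sultine to a diene.

The reactant is a single six-membered ring of C8, C9, C3, O4, S2 and C5, with one carbon-carbon double bond, C8-C9. The product side holds two molecules: an open-chain diene of four carbons and sulfur dioxide. Two bonds break, C5-S2 and C3-O4, and these cuts open the ring and separate S2 and O4 from the carbon chain. No bond joins a pair of atoms that were unconnected in the reactant; each new double bond lies between atoms already bonded. C5-C8 rises to a double bond, and C9-C3 rises to a double bond. O4-S2 rises to a double bond within sulfur dioxide. C8-C9 drops to a single bond. As drawn, C8 carries a methoxy group, C9 carries one hydrogen, and C3 and C5 are methylene carbons that become the two ends of the diene. S2 is a stereocentre in the reactant, bearing a second oxygen outside the ring; sulfur dioxide has no stereocentre.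

The two reaction energies told here are taken between the separate, relaxed molecules of the two sides, as the product side's energy less the reactant side's; in this class one molecule becomes two; everything here is at B3LYP-D3(BJ)/def2-SVP in the gas phase, the geometries and harmonic frequencies too; free energies are for ideal gases at 298.15 K, each species at 1 atm. The correction of this step is -16.3 kcal/mol: its reaction energy is 14.3 kcal/mol in electronic energy and -2.0 kcal/mol in free energy. -13.8 kcal/mol is the entropy term by itself: splitting one molecule into two trades vibration for translation and rotation; zero-point energy and thermal enthalpy make up the other -2.5 kcal/mol of the correction. Over 8,144 computed steps of every class in which one molecule becomes two (up to 24 non-hydrogen atoms), the correction has a median of -15.1 kcal/mol, and four in five lie between -17.1 kcal/mol and -13.3 kcal/mol; without a class to go by, the estimate is the electronic reaction energy less 15.1 kcal/mol, give or take 2.0 kcal/mol. That margin comes from the steps counted, most of which lose a small molecule, and does not hold for every class: many steps that split a molecule take off about 18 kcal/mol. Within the class, over 326 counted steps, the correction has its median at -16.3 kcal/mol; -17.0 kcal/mol to -15.7 kcal/mol holds four of five; this step lies inside that range. Knowing the class sharpens the estimate: take 16.3 kcal/mol off the electronic reaction energy of a further step to reach the one in free energy, margin 0.7 kcal/mol (how far that range reaches from its median); the two margins come from how far the corrections scatter; the error of the level itself is in neither. On this step the coarser rule gives -0.8 kcal/mol against -2.0 kcal/mol computed: 1.2 kcal/mol apart, inside the coarser rule's margin of 2.0 kcal/mol. The class's rule on this step: 14.3 kcal/mol less 16.3 kcal/mol gives -2.0 kcal/mol, which is the computed value to the tenth; on this step the class's rule is the closer of the two. Oxidised sulfur needs a larger basis than def2-SVP. This step's electronic reaction energy is better taken from ωB97M-V/def2-TZVP, which on the same geometries gives +8.7 kcal/mol.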